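Question: by which four paths can the diene `CC(C)(C)[C:4]([CH:1]=[CH2:6])=[CH2:8]` and the nitroalkene `O=[N+]([O-])[CH:7]=[CH2:5]` close a ring, how does each transition state look, and what barrier does each path have?

Two carbon-carbon bonds have to be made, and the fork lies in which ends meet. In the two para paths C6-C7 forms and C8-C5 forms. In the two meta paths the nitroalkene is turned round: C6-C5 forms and C8-C7 forms. The remaining changes are common to all four. C1-C4 rises to a double bond, and C6-C1 drops to a single bond, as does C4-C8. The double bond of the nitroalkene between C5 and C7 becomes single as well. The tert-butyl group stands on C4, the nitro group on C7. C8 is the methylene end next to the substituted carbon, C6 the methylene end of the vinyl arm, and C5 the methylene end of the nitroalkene. Each pairing of ends comes in an endo and an exo form, whose products are drawn as mirror images, though the hand at C7 is arbitrary and each path gives both enantiomers. In every path the reacting atoms form a ring of six atoms at the transition state. The endo para path reads `CC(C)(C)[C:4]([CH:1]=[CH2:6])=[CH2:8].O=[N+]([O-])[CH:7]=[CH2:5]>>CC(C)(C)[C:4]1=[CH:1][CH2:6][C@H:7]([N+](=O)[O-])[CH2:5][CH2:8]1`, and the endo meta product is `CC(C)(C)C1=CCC[C@@H]([N+](=O)[O-])C1`.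

Which of the two new bonds is closer to its final length in each path? How far along is each saddle point? How high is each barrier?

Start with the endo para path. C8-C5 at the transition state of the endo para path, 2.12 Å, is shorter than C6-C7, 2.44 Å. For what comes next, bond orders are Wiberg bond orders in the IAO basis, at B3LYP-D3(BJ)/def2-SVP. In these terms, at the transition state of the endo para path, C6-C7 is less advanced than C8-C5, and on average the two forming bonds stand at 33% of their change in bond order at the transition state of the endo para path.

Now the endo meta path. C6-C5 at the transition state of the endo meta path, 2.12 Å, is shorter than C8-C7, 2.46 Å. Here at the transition state of the endo meta path, C6-C5 is further along than C8-C7, and on average the two forming bonds stand at 32% of their change in bond order at the transition state of the endo meta path.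

The exo para path makes the bonds of its endo counterpart. C6-C7 at the transition state of the exo para path, 2.46 Å, is longer than C8-C5, 2.09 Å. Again C8-C5 is further along than C6-C7 at the transition state of the exo para path, and on average the two forming bonds stand at 34% of their change in bond order at the transition state of the exo para path.

For the exo meta path, the optimised structure has C6-C5 at 2.16 Å and C8-C7 at 2.45 Å at the transition state of the exo meta path, and on average the two forming bonds stand at 31% of their change in bond order. As to position, the transition state is early in all four paths.

The geometries are now in hand, and the energies can be asked for. The convention is this: unless something else is named, an energy here is an electronic energy at ωB97M-V/def2-TZVP on geometries from B3LYP-D3(BJ)/def2-SVP in the gas phase, and a barrier is counted from the separated molecules.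

The endo para path has a 12.3 kcal/mol barrier in electronic energy above the separated molecules at ωB97M-V/def2-TZVP//B3LYP-D3(BJ)/def2-SVP in the gas phase on the endo para path. The endo meta path has a 12.4 kcal/mol barrier in electronic energy above the separated molecules at ωB97M-V/def2-TZVP//B3LYP-D3(BJ)/def2-SVP in the gas phase on the endo meta path. The exo para path comes to a 13.1 kcal/mol barrier in electronic energy above the separated molecules at ωB97M-V/def2-TZVP//B3LYP-D3(BJ)/def2-SVP in the gas phase on the exo para path. The exo meta path shows a 13.8 kcal/mol barrier in electronic energy above the separated molecules at ωB97M-V/def2-TZVP//B3LYP-D3(BJ)/def2-SVP in the gas phase on the exo meta path. Across the four, the calculation finds a range of 1.5 kcal/mol between the lowest and the highest value of the barrier in electronic energy above the separated molecules at ωB97M-V/def2-TZVP//B3LYP-D3(BJ)/def2-SVP in the gas phase in the series.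

What does ring closure give back? The four products compare as follows, in rising order of the reaction energy in electronic energy between the separate, relaxed molecules of the two sides at ωB97M-V/def2-TZVP//B3LYP-D3(BJ)/def2-SVP in the gas phase: the endo meta path, -54.2 kcal/mol, and the exo meta path, -54.2 kcal/mol, and the exo para path, -53.9 kcal/mol, and the endo para path, -53.5 kcal/mol, about the same. The gap between the two mirror-image para products can only come from the conformers computed.

How does exo stand against endo within the meta pairing? The barrier in electronic energy above the separated molecules at ωB97M-V/def2-TZVP//B3LYP-D3(BJ)/def2-SVP in the gas phase on the exo meta path, 13.8 kcal/mol, is higher than that on the endo meta path, 12.4 kcal/mol. Within the para pairing, the barrier in electronic energy above the separated molecules at ωB97M-V/def2-TZVP//B3LYP-D3(BJ)/def2-SVP in the gas phase of the exo para path and that of the endo para path lie 0.8 kcal/mol apart, which counts as about the same.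

There remains the pair of endo paths, which differ in the pairing of ends alone. Computed, the barrier in electronic energy above the separated molecules at ωB97M-V/def2-TZVP//B3LYP-D3(BJ)/def2-SVP in the gas phase of the endo meta path and that of the endo para path lie 0.1 kcal/mol apart, which counts as about the same. As the verdict, the endo para path and the endo meta path lie too close to name a winner.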